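`CC(=O)O/[CH:1]=[CH:9]/[CH:4]=[CH2:2].N#C/[CH:3]=[CH:7]\C#N`

Student: How high is the barrier of this cycloaddition, and what does the level of theory do to the number?

Tutor: Begin with the ring of atoms in which the bonds change. At the saddle point the reacting atoms form a ring of six: C1, C9, C4 and C2 from the diene `C=C/C=C/OC(C)=O`, and C3 and C7 from the alkene `N#C/C=C\C#N`. With labels the whole step reads `CC(=O)O/[CH:1]=[CH:9]/[CH:4]=[CH2:2].N#C/[CH:3]=[CH:7]\C#N>>CC(=O)O[C@@H:1]1[CH:9]=[CH:4][CH2:2][C@@H:3](C#N)[C@H:7]1C#N`. C1 bears the acetoxy group, C2 is the methylene end, and C3 and C7 each bear a cyano group. Two bonds form: C2-C3 is a new bond, and C1-C7 is a new bond. Inside the diene, C2-C4 drops to a single bond and C9-C1 drops to a single bond, while C4-C9 rises to a double bond. In the alkene, C3-C7 drops to a single bond. The product `CC(=O)O[C@@H]1C=CC[C@@H](C#N)[C@H]1C#N` is a cyclohexene, and the saddle point that leads to it is the exo one.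

The saddle point and the minima on both sides were optimised at B3LYP-D3(BJ)/def2-SVP in the gas phase. Every other level is a single point on those structures. Two questions are open. What does leaving the geometry's own level do to the barrier? And how high is the barrier at each level?

One convention comes before any energy: energies are given in electronic energy at B3LYP-D3(BJ)/def2-SVP in the gas phase, unless something else is named, and a barrier is counted from the separated molecules.

The shifts come before the barriers, and the levels are taken by name. For the level that keeps the same functional name, in electronic energy in the gas phase, the change from B3LYP-D3(BJ)/def2-SVP to B3LYP/6-31G(d)//B3LYP-D3(BJ)/def2-SVP raises the barrier, counted from the separated molecules, by 11.2 kcal/mol (this shift includes the effect of dropping the dispersion correction). With the next functional name, in electronic energy in the gas phase, the change from B3LYP-D3(BJ)/def2-SVP to PBE0-D3(BJ)/def2-SVP//B3LYP-D3(BJ)/def2-SVP lowers the barrier, counted from the separated molecules, by 1.8 kcal/mol. Three range-separated levels remain. As the calculation has it, in electronic energy in the gas phase, the change from B3LYP-D3(BJ)/def2-SVP to ωB97X-D/def2-SVP//B3LYP-D3(BJ)/def2-SVP raises the barrier, counted from the separated molecules, by 4.1 kcal/mol. With the other basis set under that same functional name, in electronic energy in the gas phase, the change from B3LYP-D3(BJ)/def2-SVP to ωB97X-D/6-311+G(d,p)//B3LYP-D3(BJ)/def2-SVP raises the barrier, counted from the separated molecules, by 6.1 kcal/mol. For the remaining level, in electronic energy in the gas phase, the change from B3LYP-D3(BJ)/def2-SVP to ωB97M-V/def2-TZVP//B3LYP-D3(BJ)/def2-SVP raises the barrier, counted from the separated molecules, by 6.3 kcal/mol.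

Now the barriers themselves. At the geometry's own level the computed saddle point stands at an 11.4 kcal/mol barrier in electronic energy above the separated molecules at B3LYP-D3(BJ)/def2-SVP in the gas phase. The single point that comes next yields a 22.6 kcal/mol barrier in electronic energy above the separated molecules at B3LYP/6-31G(d)//B3LYP-D3(BJ)/def2-SVP in the gas phase. Then comes a 9.7 kcal/mol barrier in electronic energy above the separated molecules at PBE0-D3(BJ)/def2-SVP//B3LYP-D3(BJ)/def2-SVP in the gas phase. After it stands a 15.5 kcal/mol barrier in electronic energy above the separated molecules at ωB97X-D/def2-SVP//B3LYP-D3(BJ)/def2-SVP in the gas phase. Next in the order is a 17.5 kcal/mol barrier in electronic energy above the separated molecules at ωB97X-D/6-311+G(d,p)//B3LYP-D3(BJ)/def2-SVP in the gas phase. The series closes with a 17.7 kcal/mol barrier in electronic energy above the separated molecules at ωB97M-V/def2-TZVP//B3LYP-D3(BJ)/def2-SVP in the gas phase.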